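Look at the groups on the reacting atoms in `COC(=O)[C:2](/[CH:9]=[N:1]/C(OC)OC)=[N+:8]=[N-:3]>>COC(=O)[c:2]1[cH:9][n:1](C(OC)OC)[n:3][n:8]1`. The step drawn here, read from left to right, is a ring closure of an alpha-diazoimine to a 1,2,3-triazole. What sits on C2? Three neighbours: the methyl ester group through its carbonyl carbon, the diazo unit through N8, and C9. C2 carries no hydrogen. And C9? It carries one hydrogen and stands in a double bond to N1, the imine nitrogen. On N1 you find the dimethoxymethyl group, a carbon with two methoxy groups and one hydrogen of its own. Now the diazo unit. N8 is its inner nitrogen, bonded to C2, with a positive formal charge as drawn; N3 is its outer nitrogen, bonded to N8 alone, with a negative formal charge. Trace the chain from one end to the other and you pass N3, N8, C2, C9 and N1: five atoms in a row, with a nitrogen at each end. Which bond has to form? The one between those two ends: N1-N3 forms, and no bond breaks. Write the product with localised bonds and you see what else changes along the chain: N1-C9 drops to a single bond, C9-C2 rises to a double bond, and C2-N8 drops to a single bond. What is new in the product? A ring of five atoms with three adjacent nitrogens, N8, N3 and N1, and no formal charges. In it N1 bears the dimethoxymethyl group, C9 its hydrogen, and C2 the ester group, while N3 and N8 bear no substituent. On geometries from B3LYP-D3(BJ)/def2-SVP throughout: electronic energies in the gas phase, with barriers from the reactant at its lowest located minimum. At B3LYP/def2-SVP this step's barrier is 8.6 kcal/mol, at B3LYP-D3(BJ)/def2-SVP 7.9 kcal/mol: a move by -0.7 kcal/mol. Over 71 steps of the class, computed alike, that change has a median of -0.6 kcal/mol; its middle eight tenths run from -1.0 kcal/mol to +0.2 kcal/mol: this step lies inside that span. The barrier at B3LYP/def2-SVP with the class's median added came within 0.8 kcal/mol of the barrier at B3LYP-D3(BJ)/def2-SVP in eight of ten or more of these steps: allow for as much on a next step of the class. For this step too the sum came within the allowance: 8.0 kcal/mol, 0.1 kcal/mol from its barrier at B3LYP-D3(BJ)/def2-SVP; with nothing added the two barriers lie 0.7 kcal/mol apart; this step is one of the 71 steps counted.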